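`C[C:4]1=[C:1](c2ccncc2)[CH2:6][C:8](=[O:3])[CH2:9]1`

C6-C8 and C9-C8 are the two bonds that have to break in `C[C:4]1=[C:1](c2ccncc2)[CH2:6][C:8](=[O:3])[CH2:9]1>>C[C:4]([C:1](c1ccncc1)=[CH2:6])=[CH2:9].[C-:8]#[O+:3]`. As drawn, from left to right, this step is a cheletropic loss of carbon monoxide from a cyclic ketone to a diene.

What is the molecule on the left? It is a five-membered cyclic ketone with one double bond in its ring. The ring runs from C8 to C9, C4, C1 and C6, and closes back on C8. C8 is the carbonyl carbon and carries O3. C6 and C9 are methylene carbons on either side of it, and C1-C4 is the ring's double bond.

What sits on the atoms of that double bond? C4 bears a methyl group. C1 bears a pyridine ring, joined through the ring carbon opposite the nitrogen.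

What stands on the right? There are two molecules, an open-chain diene and carbon monoxide. The chain of the diene runs C6, C1, C4, C9, with methylene ends at C6 and C9. C8 and O3 make up the carbon monoxide.

Which bonds are new on the right? No two atoms become bonded that were apart on the left. C6-C1 rises to a double bond, C4-C9 rises to a double bond, and C1-C4 drops to a single bond. C8-O3, drawn double in the ketone, is drawn triple in carbon monoxide, with a formal negative charge on C8 and a formal positive charge on O3.

The energies are electronic, in the gas phase; the two levels differ in how the energy is computed, not in the structures: the geometries are those of B3LYP-D3(BJ)/def2-SVP; each reaction energy is taken between the separate, relaxed molecules of the two sides.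

For this step the calculation gives a reaction energy of 29.8 kcal/mol at B3LYP/def2-SVP and of 32.7 kcal/mol at B3LYP-D3(BJ)/def2-SVP: a shift of +2.9 kcal/mol.

Within the class, over 454 counted steps, the shift has its median at +3.7 kcal/mol; +2.7 kcal/mol to +4.2 kcal/mol holds eight of ten; this step is among those counted and lies inside that span.

For a further step in this class, the class's rule gives that step's reaction energy at B3LYP-D3(BJ)/def2-SVP as the one at B3LYP/def2-SVP plus 3.7 kcal/mol; 1.0 kcal/mol is the margin, as far as that span reaches from the median; it is the shift's spread that the margin measures: how near either level comes to the true value is another matter.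

Applied to this step, the rule turns 29.8 kcal/mol into 33.5 kcal/mol (plus 3.7 kcal/mol); at B3LYP-D3(BJ)/def2-SVP the calculation gives 32.7 kcal/mol, a gap of 0.8 kcal/mol, inside the margin. On the same geometries the more reliable ωB97M-V/def2-TZVP gives this step a reaction energy of +26.6 kcal/mol.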